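`CCO[C:4](=[CH2:1])[N-:9][N+:8]#[C:6]c1ccccc1`

The question is what exchanging the group on C4 does to the closure of the ring in these two reactions: at the barrier, at the transition state and at the end of the step. The two reactants differ in one group and in nothing else: the ethoxy member is `C=C([N-][N+]#Cc1ccccc1)OCC`, the difluoromethyl member is `C=C([N-][N+]#Cc1ccccc1)C(F)F`. The ethoxy member reacts as `CCO[C:4](=[CH2:1])[N-:9][N+:8]#[C:6]c1ccccc1>>CCO[C:4]1=[N:9][N:8]=[C:6](c2ccccc2)[CH2:1]1`, and `FC(F)[C:4](=[CH2:1])[N-:9][N+:8]#[C:6]c1ccccc1>>FC(F)[C:4]1=[N:9][N:8]=[C:6](c2ccccc2)[CH2:1]1` is the same change for the difluoromethyl member. Each product holds a five-membered ring. C6-C1 forms, and it closes that ring. Along the chain, N9-C4 rises to a double bond, C4-C1 drops to a single bond, and C6-N8 drops to a double bond. The varied group stands on C4: an atom that forms no new bond itself but lies in two bonds that change, right next to C1, one end of the new bond.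

That leaves these questions. How high is each barrier? What happens to C6-C1 at each transition state? Where does each step end?

Unless something else is named, an energy here is an electronic energy at ωB97M-V/def2-TZVP on geometries from B3LYP-D3(BJ)/def2-SVP in the gas phase, and a barrier is counted from the reactant at its lowest located minimum. In the calculation, going from the difluoromethyl member to the ethoxy member lowers the barrier in electronic energy above the reactant at its lowest located minimum at ωB97M-V/def2-TZVP//B3LYP-D3(BJ)/def2-SVP in the gas phase by 2.8 kcal/mol, from 13.9 kcal/mol to 11.1 kcal/mol. For comparison, the same calculation also has that the barrier in electronic energy above the reactant at its lowest located minimum at B3LYP-D3(BJ)/def2-SVP in the gas phase for the difluoromethyl member, 18.2 kcal/mol, is higher than that for the ethoxy member, 13.5 kcal/mol.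

Now to the saddle points. The bond to ask about is the new one, C6-C1, whose end C1 stands beside the varied group. By bond order is meant the Wiberg bond order in the IAO basis, at B3LYP-D3(BJ)/def2-SVP. The transition state is early in both members. How long is C6-C1 at this point? In the optimised structures, C6-C1 at the transition state of the difluoromethyl member, 2.41 Å, is shorter than that bond at the transition state of the ethoxy member, 2.49 Å. How far has that bond moved towards the product in bond order? The share of its change in bond order that C6-C1 has made at the transition state of the difluoromethyl member, 28%, and that at the transition state of the ethoxy member, 24%, are about the same.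

Then the end of the step, with the ring closed in both members: the reaction energy in electronic energy between the separate, relaxed molecules of the two sides at ωB97M-V/def2-TZVP//B3LYP-D3(BJ)/def2-SVP in the gas phase for the difluoromethyl member, -50.5 kcal/mol, is higher than that for the ethoxy member, -56.5 kcal/mol.

Does the C6-C1 distance at the transition state go along with the barrier in this pair?

In this pair the lower barrier in electronic energy above the reactant at its lowest located minimum at ωB97M-V/def2-TZVP//B3LYP-D3(BJ)/def2-SVP in the gas phase goes with the longer C6-C1 distance at the transition state.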